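The reaction as drawn is `COc1ccccc1[N:3]=[N+:8]=[N-:5].C[C:1]#[C:9]Br>>COc1ccccc1-[n:3]1[n:8][n:5][c:9](Br)[c:1]1C`. As drawn, from left to right, this step is a 1,3-dipolar cycloaddition of an azide to an alkyne. Start with what sits at the reacting atoms. In the azide `COc1ccccc1[N:3]=[N+:8]=[N-:5]`, N3 is the nitrogen bonded to a benzene ring, and the ring carbon beside that point of attachment carries a methoxy group. N3 is joined to the central nitrogen N8, which carries the formal positive charge. N8 is joined to the end nitrogen N5, which carries the formal negative charge and bears no substituent. The alkyne `C[C:1]#[C:9]Br` has a different group at each end of its triple bond: C1 bears a methyl group and C9 bears a bromine atom. Neither alkyne carbon bears a hydrogen.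

Two bonds form, and each joins one end of the azide to one end of the alkyne. N3-C1 forms between the nitrogen that carries the benzene ring and the carbon that carries the methyl group. N5-C9 forms between the end nitrogen and the carbon that carries the bromine. N8 takes on no new partner. N8-N5 is drawn as a double bond in the azide, and C1-C9 is drawn as a triple bond in the alkyne; in the product both are bonds of the new ring. That product, `COc1ccccc1-[n:3]1[n:8][n:5][c:9](Br)[c:1]1C`, holds a new five-membered triazole ring made of N3, N8, N5, C9 and C1, with the methoxyphenyl group still on N3, the methyl group on C1 and the bromine on C9.

Electronic energies in the gas phase, barriers from the separated molecules; both levels on geometries from B3LYP-D3(BJ)/def2-SVP. This step's barrier reads 15.5 kcal/mol at B3LYP-D3(BJ)/def2-SVP and 17.9 kcal/mol at B3LYP-D3(BJ)/def2-TZVP, a move by +2.4 kcal/mol. Its class, 131 steps computed alike, has a median of +3.6 kcal/mol for that change, with eight of ten from +3.0 kcal/mol to +4.9 kcal/mol: this step lies under the lower end of that span. A next step of this class computed alike: its barrier at B3LYP-D3(BJ)/def2-SVP plus the class's median, give or take 1.3 kcal/mol, is what to expect at B3LYP-D3(BJ)/def2-TZVP: it held in eight of ten or more of these steps. This step's own sum, 19.1 kcal/mol, misses its barrier at B3LYP-D3(BJ)/def2-TZVP by 1.2 kcal/mol: within the allowance; the allowance is the longer of the span's two sides, so a step beyond the span's nearer end can still lie within the allowance; with nothing added the two barriers lie 2.4 kcal/mol apart; this step is one of the 131 steps counted.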